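Two carbon-carbon bonds have to be made in `O=c1o[cH:5][cH:6][cH:2][cH:7]1.CCO[C:4](C)=[CH2:9]>>CCO[C@@:4]1(C)[C@H:5]2OC(=O)[C@H:7]([CH:2]=[CH:6]2)[CH2:9]1`: C7-C9 and C5-C4. Nothing has to come off either molecule, since every atom of both partners ends up in the product. As drawn, from left to right, this step is a Diels-Alder reaction of a 2-pyrone with an alkene.

Take the partners as drawn. In the ring partner, C5 is bonded to the ring oxygen and C7 to the carbonyl carbon. In the open-chain partner, C4 carries an ethoxy group and a methyl group, and C9 is the methylene end of the double bond. Besides the two new bonds, the drawing demands a reshuffle of the old ones. C9-C4 drops to a single bond. C7-C2 drops to a single bond, and so does C6-C5. C2-C6 rises to a double bond. The carbonyl group and the ring oxygen stay on as a bridge in the product, and C4 ends up as a ring carbon bearing both the ethoxy and the methyl group.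

The drawing tells me what must change, and it leaves three things open. How high is the climb to the saddle point? How much does that figure move when the same geometries are priced by other methods? And where does the step land?

For a figure to work with, barriers are counted from the separated molecules; unless something else is named they are given in electronic energy, in the gas phase, at ωB97M-V/def2-TZVP//B3LYP-D3(BJ)/def2-SVP. Getting over the top costs a 26.4 kcal/mol barrier at ωB97M-V/def2-TZVP//B3LYP-D3(BJ)/def2-SVP in the gas phase, in electronic energy, above the separated molecules.

That is one number for one saddle point, and the same saddle point carries others, each correct for the way it was obtained. Keeping the structures of the saddle point and of the minima on both sides as B3LYP-D3(BJ)/def2-SVP gave them, the barrier in electronic energy above the separated molecules in the gas phase is 21.3 kcal/mol at B3LYP-D3(BJ)/def2-SVP, 23.4 kcal/mol at M06-2X/6-311+G(d,p), 21.6 kcal/mol at M06-2X/6-31G(d), 26.9 kcal/mol at ωB97X-D/6-311+G(d,p) and 26.4 kcal/mol at ωB97M-V/def2-TZVP.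

I take the shifts one at a time, each against the level that produced the geometries. For the first comparison, from B3LYP-D3(BJ)/def2-SVP to M06-2X/6-311+G(d,p)//B3LYP-D3(BJ)/def2-SVP the barrier, counted from the separated molecules, rises by 2.1 kcal/mol; both barriers are in electronic energy in the gas phase. Next, from B3LYP-D3(BJ)/def2-SVP to M06-2X/6-31G(d)//B3LYP-D3(BJ)/def2-SVP the barrier, counted from the separated molecules, moves by 0.3 kcal/mol, which counts as about the same; both barriers are in electronic energy in the gas phase. Then, from B3LYP-D3(BJ)/def2-SVP to ωB97X-D/6-311+G(d,p)//B3LYP-D3(BJ)/def2-SVP the barrier, counted from the separated molecules, rises by 5.6 kcal/mol; both barriers are in electronic energy in the gas phase.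

That leaves the far end of the path, where the product lies. The step shows a -9.7 kcal/mol reaction energy at B3LYP-D3(BJ)/def2-SVP in the gas phase, in electronic energy, between the minima at the two ends of the path. The step also shows a -16.7 kcal/mol reaction energy at ωB97M-V/def2-TZVP//B3LYP-D3(BJ)/def2-SVP in the gas phase, in electronic energy, between the minima at the two ends of the path.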